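The forecaster thought at once of a cycloaddition in which a three-atom unit adds across a carbon-carbon double bond and closes a ring in one go. The structures themselves say this much: partner A is `CC(=O)[C:7]#[N+:4][O-:6]`, which bears N4, O6 and C7, and partner B is `[CH2:8]=[C:9](C)SC`, which bears C8 and C9. In the product `CS[C@@:9]1(C)[CH2:8][O:6][N:4]=[C:7]1C(C)=O` a five-membered ring holds O6, N4, C7, C9 and C8. Two new bonds are needed for that, C7-C9 and O6-C8. C9 already carries a methyl group and a methylthio group, and C7 carries the acetyl group.

The forecaster reasoned that the acetyl group would make C7 the electron-hungry end of its molecule. It reasoned that the methylthio group would push electron density toward C8. The natural pairing, in the forecaster's view, would have joined C7 to C8. The forecaster judged the pairing asked about to be an electronic mismatch, and it expected extra cost from bringing C7 up to a carbon that already has two substituents. It also expected a price for tying two free molecules into one ordered ring. The barrier should therefore lie toward the upper end of what such ring closures usually need.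

On geometry, the forecaster argued that a mismatch would give neither end a strong reason to run in front. It expected the carbon-carbon contact to be the shorter of the two, though stretched somewhat by the substituents on C9. The forecaster assumed a strongly energy-releasing reaction, and it concluded that the saddle point should still look like the starting molecules.

Now to the optimised saddle point, where the reacting atoms form a ring of five. The carbon-carbon contact comes first, with C7-C9 measuring 2.25 Å at the transition state. The forecast of 2.25 Å for C7-C9 came out exactly right, which counts as a hit. At the oxygen end the structure has O6-C8 measuring 2.20 Å. For this second contact, the forecast of 2.40 Å for O6-C8 came out 0.20 Å too long. For scale, the finished ring shows C7-C9 measuring 1.52 Å at the product end of the path and O6-C8 measuring 1.44 Å.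

How far along are the bonds? A word on definitions: bond orders are Wiberg bond orders in the IAO basis and charges are IAO charges, at B3LYP-D3(BJ)/def2-SVP. By that measure C7-C9 has covered 33% of the way to its product bond order at the transition state, and O6-C8 has covered 29% of the way to its product bond order. In the calculation the two forming bonds have made 31% of their change in bond order on average. The old multiple bonds can be checked as well: the saddle point keeps a bond order of 2.01 for C7-N4 and a bond order of 1.56 for C9-C8. Regarding the position of the saddle point, the blind forecast that the transition state would be early holds: this is an early transition state.

That leaves the energies, and their convention has to be fixed: barriers are counted from the separated molecules; unless something else is named they are given in free energy (harmonic, 1 atm), in the gas phase, at ωB97M-V/def2-TZVP//B3LYP-D3(BJ)/def2-SVP. The ring closure comes with a -31.8 kcal/mol reaction energy in free energy (harmonic, 1 atm) between the separate, relaxed molecules of the two sides at ωB97M-V/def2-TZVP//B3LYP-D3(BJ)/def2-SVP in the gas phase. A look at where the cost arises is useful to anyone planning around this step: the 22.4 kcal/mol of electronic energy to distort partner A, the 10.1 kcal/mol of electronic energy to distort partner B and the electronic interaction energy of -18.9 kcal/mol between them add up to the barrier of 13.6 kcal/mol in electronic energy above the separated molecules at B3LYP-D3(BJ)/def2-SVP in the gas phase. Between the two molecules, the electronic distortion energy of partner B at B3LYP-D3(BJ)/def2-SVP in the gas phase, 10.1 kcal/mol, is smaller than that of partner A, 22.4 kcal/mol. The height of the climb depends on the method, and on the geometries optimised at B3LYP-D3(BJ)/def2-SVP, the saddle point's and those of the minima on both sides, the barrier in free energy (harmonic, 1 atm) above the separated molecules in the gas phase comes to 28.2 kcal/mol at B3LYP-D3(BJ)/def2-SVP, 32.7 kcal/mol at M06-2X/6-31G(d), 28.8 kcal/mol at PBE0-D3(BJ)/def2-SVP, 32.7 kcal/mol at ωB97X-D/def2-SVP and 34.4 kcal/mol at ωB97M-V/def2-TZVP. Against the value at the reference method, the blind forecast of 26.0 kcal/mol for the barrier in free energy (harmonic, 1 atm) above the separated molecules at ωB97M-V/def2-TZVP//B3LYP-D3(BJ)/def2-SVP in the gas phase came out 8.4 kcal/mol too low.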